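`O=[C:6]([OH:8])[C:4](O)(O)C[CH:2]=[O:1]`

A: Start with the ring in which the bonds change. At the saddle point the reacting atoms O1, C2, C4, C6, O8 and H8 form a ring of six atoms.

B: Show me the reactant and where those atoms sit.

A: It is `O=[C:6]([OH:8])[C:4](O)(O)C[CH:2]=[O:1]`. C6 is the carboxyl carbon, and O8 is its hydroxyl oxygen, which carries H8. C4 is the neighbouring carbon with two hydroxyl groups. A methylene group links C4 to the aldehyde carbon C2, and O1 is the aldehyde oxygen.

B: And what has to happen?

A: C4-C6 breaks, which frees the carboxyl carbon. O8-H8 breaks and O1-H8 forms, so the acid proton ends on the aldehyde oxygen. C4-C2 forms. C2-O1 drops to a single bond, and C6-O8 rises to a double bond.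

B: C4 and C2 are already joined through the methylene carbon, so the new bond closes a carbocycle.

A: Yes, a ring of three carbons. The products are `OC1CC1(O)O` and `O=C=O`.

B: Where do the geometries come from?

A: The saddle point and the minima on both sides were optimised at B3LYP-D3(BJ)/def2-SVP. Every other level is a single point on those structures. One convention to begin with: unless something else is named, an energy here is an electronic energy at B3LYP-D3(BJ)/def2-SVP in the gas phase, and a barrier is counted from the minimum at the reactant end of the path.

B: Then my questions. How far does the barrier differ between these levels? And what is the dispersion term worth here?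

A: The dispersion term to begin with: at B3LYP-D3(BJ)/def2-SVP, in electronic energy, the D3(BJ) dispersion term moves the barrier, counted from the minimum at the reactant end of the path, by 0.6 kcal/mol, which counts as about the same.

B: Next the two levels with the triple-zeta basis set, one by one.

A: For one of them, in electronic energy in the gas phase, the change from B3LYP-D3(BJ)/def2-SVP to M06-2X/def2-TZVP//B3LYP-D3(BJ)/def2-SVP raises the barrier, counted from the minimum at the reactant end of the path, by 4.1 kcal/mol.

B: And the other?

A: There, in electronic energy in the gas phase, the change from B3LYP-D3(BJ)/def2-SVP to ωB97M-V/def2-TZVP//B3LYP-D3(BJ)/def2-SVP raises the barrier, counted from the minimum at the reactant end of the path, by 6.2 kcal/mol.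

B: Those are shifts. How high is the barrier itself at each level?

A: In the same sequence of levels, the barrier in electronic energy above the minimum at the reactant end of the path in the gas phase, always with the saddle point and the minima on both sides as optimised at B3LYP-D3(BJ)/def2-SVP, comes to 52.5 kcal/mol at B3LYP-D3(BJ)/def2-SVP, 53.1 kcal/mol at B3LYP/def2-SVP, 56.7 kcal/mol at M06-2X/def2-TZVP and 58.7 kcal/mol at ωB97M-V/def2-TZVP.

B: And the energy of the step, between the two end minima? Take the geometry's own level and its partner without dispersion.

A: The calculation finds a 14.1 kcal/mol reaction energy in electronic energy between the minima at the two ends of the path at B3LYP-D3(BJ)/def2-SVP in the gas phase. Beside it stands a 12.8 kcal/mol reaction energy in electronic energy between the minima at the two ends of the path at B3LYP/def2-SVP//B3LYP-D3(BJ)/def2-SVP in the gas phase.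

B: The remaining two?

A: The single points yield an 8.8 kcal/mol reaction energy in electronic energy between the minima at the two ends of the path at M06-2X/def2-TZVP//B3LYP-D3(BJ)/def2-SVP in the gas phase, then a 12.1 kcal/mol reaction energy in electronic energy between the minima at the two ends of the path at ωB97M-V/def2-TZVP//B3LYP-D3(BJ)/def2-SVP in the gas phase.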